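`Fc1ccc(/[CH:5]=[CH:9]/[O:4][CH2:8][CH:3]=[CH2:2])cc1`

Two bonds define this step: C5-C2 forms and O4-C8 breaks. In the reactant `Fc1ccc(/[CH:5]=[CH:9]/[O:4][CH2:8][CH:3]=[CH2:2])cc1` the oxygen O4 links two unsaturated fragments. On one side it is bonded to C9, which is doubly bonded to C5, the carbon that bears the fluorophenyl ring. On the other side it is bonded to the methylene carbon C8, which is joined to C3, and C3 is doubly bonded to the terminal carbon C2. The chain C5, C9, O4, C8, C3, C2 therefore places its two ends, C5 and C2, where a bond between them can close while the link in the middle of the chain opens. The remaining four bonds of the chain change their order as drawn. C9-O4 rises to a double bond, and C5-C9 drops to a single bond, which turns the enol ether end into an aldehyde. C8-C3 rises to a double bond, and C3-C2 drops to a single bond, which moves the allyl double bond to the other end of its three carbons. The product `Fc1ccc([C@@H:5]([CH2:2][CH:3]=[CH2:8])[CH:9]=[O:4])cc1` carries the aryl ring, the aldehyde group and the new allyl group on C5, now a stereocentre. At the saddle point the reacting atoms form a ring of six atoms in a chair shape. The saddle point and the minima on both sides were optimised at B3LYP-D3(BJ)/def2-SVP in the gas phase; each further level enters as a single-point energy on those structures.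

How high is the barrier at the level of the geometries, and what does each of the other levels give for the same structures? How large is the difference of each from the geometry's own level? The convention comes before any energy: barriers are counted from the reactant at its lowest located minimum; unless something else is named they are given in electronic energy, in the gas phase, at B3LYP-D3(BJ)/def2-SVP. For the barriers, keeping the structures of the saddle point and of the minima on both sides as B3LYP-D3(BJ)/def2-SVP gave them, the barrier in electronic energy above the reactant at its lowest located minimum in the gas phase is 25.9 kcal/mol at B3LYP-D3(BJ)/def2-SVP, 31.1 kcal/mol at M06-2X/6-311+G(d,p), 32.0 kcal/mol at M06-2X/6-31G(d) and 31.3 kcal/mol at ωB97M-V/def2-TZVP.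

The reaction energies form a second set. The level of the geometries yields a reaction energy in electronic energy between the separate, relaxed molecules of the two sides at B3LYP-D3(BJ)/def2-SVP in the gas phase that comes to -14.2 kcal/mol. Next comes a reaction energy in electronic energy between the separate, relaxed molecules of the two sides at M06-2X/6-311+G(d,p)//B3LYP-D3(BJ)/def2-SVP in the gas phase that comes to -15.5 kcal/mol. With the other basis set the result is a reaction energy in electronic energy between the separate, relaxed molecules of the two sides at M06-2X/6-31G(d)//B3LYP-D3(BJ)/def2-SVP in the gas phase that comes to -14.4 kcal/mol. The remaining single point returns a reaction energy in electronic energy between the separate, relaxed molecules of the two sides at ωB97M-V/def2-TZVP//B3LYP-D3(BJ)/def2-SVP in the gas phase that comes to -16.5 kcal/mol.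

The shifts of the barrier are taken in the same order of levels. Set against B3LYP-D3(BJ)/def2-SVP, M06-2X/6-311+G(d,p)//B3LYP-D3(BJ)/def2-SVP raises the barrier, counted from the reactant at its lowest located minimum, by 5.2 kcal/mol, both in electronic energy in the gas phase. Set against B3LYP-D3(BJ)/def2-SVP, M06-2X/6-31G(d)//B3LYP-D3(BJ)/def2-SVP raises the barrier, counted from the reactant at its lowest located minimum, by 6.1 kcal/mol, both in electronic energy in the gas phase. Set against B3LYP-D3(BJ)/def2-SVP, ωB97M-V/def2-TZVP//B3LYP-D3(BJ)/def2-SVP raises the barrier, counted from the reactant at its lowest located minimum, by 5.4 kcal/mol, both in electronic energy in the gas phase.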